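Across the step `[Pd+:1]([c:3]1ccc(Oc2ccc(/C=N/NC(N)=O)cc2)cc1)(<-[P:2](C(C)C)(C(C)C)C(C)C)<-[OH:4][B-:6](O)(O)[c:5]1ccc(F)cc1>>[Pd:1]([c:3]1ccc(Oc2ccc(/C=N/NC(N)=O)cc2)cc1)(<-[P:2](C(C)C)(C(C)C)C(C)C)([c:5]1ccc(F)cc1)<-[OH:4][B:6](O)O`, C5 leaves B6 for Pd1. What happens here is a transmetalation from a bound boronate. Pd1 carries triisopropylphosphine through P2. Pd1 also holds the aryl ring at C3, which carries an oxygen bridge to a second benzene ring bearing the semicarbazone arm. O4 links Pd1 to B6, and B6 holds the fluorophenyl ring through C5 along with further hydroxyl groups.

The forecast took palladium as a cationic centre with C3 facing O4 and an open site opposite P2, and it reasoned that the strong donor C3 would weaken the hydroxyl link while leaving the boronate tethered near the metal. It judged the boronate already activated, with a long, polarised C5-B6 bond under the pull of the positive metal and the electron-rich ipso carbon C5 free to lean in with little reorganisation. It therefore pictured a compact saddle point of early-to-middle character, a ring of Pd1, O4, B6 and C5 with C5 bridging both centres. It counted the para fluorine as a slight damping of C5 and the ether and semicarbazone arm as spectators, which left tilting the ring and straining the compact arrangement as the main cost of a modest barrier. The phosphine, it reasoned, would matter little, as C5 enters opposite it. It expected the new bond to remain well short of finished at the saddle point and the old one to be clearly stretched. It also expected a clearly downhill step, as gas-phase charge separation collapses, a strong metal-aryl bond forms and neutral trigonal boron appears, partly offset by the aryl group opposite phosphine, the adjacent aryl groups and the weak hold on O4.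

The medium is the gas phase, the energy electronic, the zero the starting minimum; a free energy is named as such. The level is a learned one: OrbMol v2, a neural network potential that copies ωB97M-V/def2-TZVPD; only one starting conformer was followed. The calculation gives a barrier of 11.7 kcal/mol in electronic energy, and the step requires 11.3 kcal/mol as a free energy of activation (298 K, low modes after Grimme). Opposing these stands a barrier of 17.9 kcal/mol in electronic energy for the way back. The guess for the barrier, 11.0 kcal/mol, lay 0.7 kcal/mol too low. The end lies 6.2 kcal/mol below the start in electronic energy, and the free energy of the step comes to -6.6 kcal/mol. The guess for end minus start, -13.0 kcal/mol, lay 6.8 kcal/mol too low.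

At the transition state the four atoms on Pd1 pair off, C5 across from P2 and O4 across from C3. At the transition state Pd1-C5 comes to 2.13 Å; it is 2.33 Å in the form it leaves and 2.04 Å in the form it reaches. For the forming bond at the saddle point the guess was 2.25 Å, 0.12 Å too long. C5-B6 is 1.65 Å in the form it leaves and 2.02 Å at the transition state. For the breaking bond at the saddle point the guess was 1.80 Å, 0.22 Å too short. In the form it leaves the angle Pd1-C5-B6 is 85°, at the transition state 77°. In the form it leaves B6-O4 is 1.56 Å, at the transition state 1.48 Å, in the form it reaches 1.40 Å. The total of the angles between the oxygens at B6 moves from 328° through 344° at the transition state to 360°. Pd1-P2 moves from 2.26 Å through 2.32 Å at the transition state to 2.39 Å. The angle C3-Pd1-O4 is 170° in the form it leaves, 168° at the transition state and 176° in the form it reaches. The other arrangement of the groups round palladium was not computed.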